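The reaction `COc1ccc([C:4]#[N+:7][CH2-:8])cc1.FC(F)(F)[CH:1]=[CH2:9]>>COc1ccc([C:4]2=[N:7][CH2:8][C@H:1](C(F)(F)F)[CH2:9]2)cc1` has two bonds to make, C4-C9 and C8-C1, and none to break outright. One partner, `[CH2-:8][N+:7]#[C:4]c1ccc(OC)cc1`, is a nitrile ylide: a chain of three atoms, C4, N7 and C8, drawn with a triple bond between C4 and N7, a formal positive charge on N7 and a formal negative charge on C8. C4 carries a benzene ring with a methoxy group para to it, and C8 is a methylene carbon. The other partner, `[CH2:9]=[CH:1]C(F)(F)F`, is an alkene with a double bond between C1 and C9. C1 carries the trifluoromethyl group and one hydrogen, while C9 is a plain methylene end. The two ends of the chain, C4 and C8, each have to meet one end of the alkene, and two pairings can be drawn. The product shows which one is meant here: the carbon bearing the aryl ring meets the methylene end of the alkene, and the ylide methylene meets the carbon bearing the trifluoromethyl group. The product, `COc1ccc([C:4]2=[N:7][CH2:8][C@H:1](C(F)(F)F)[CH2:9]2)cc1`, is a five-membered ring of C4, N7, C8, C1 and C9. In that ring C9-C1 drops to a single bond. C4 and N7 stay joined, now by a double bond as drawn, and C8-N7 is drawn single on both sides. No formal charge remains on N7 or C8. C1 is now a stereocentre, with C8, C9, the trifluoromethyl group and one hydrogen around it. The aryl ring stands outside the new ring on C4 and carries no bond that changes. What remains to ask is the height of the barrier on this path.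

Each number in a solvent rests on single points at the gas-phase geometries, in electronic energy at B3LYP-D3(BJ)/def2-SVP, and is set against the gas phase; the barrier is counted from the complex of the two partners; up to 0.5 kcal/mol counts as about the same. For this addition the calculation arrives at a barrier of 2.7 kcal/mol in the gas phase. Acetonitrile lowers the barrier by 0.3 kcal/mol in the conductor-like model and lowers it by 0.3 kcal/mol in SMD: both count as about the same as in the gas phase. Toluene lowers the barrier by 0.2 kcal/mol in the conductor-like model and lowers it by 0.2 kcal/mol in SMD: both count as about the same as in the gas phase. Acetonitrile and toluene leave the barrier about where the other does, 0.1 kcal/mol apart, both in the conductor-like model. Charges are IAO charges. The labelled atoms are C4, the carbon bearing the aryl ring, N7 beside it, the methylene carbon C8, the alkene carbon C1 bearing the trifluoromethyl group and the alkene methylene carbon C9; at them C4-C9 and C8-C1 form and C9-C1 drops to a single bond. Signs aside, the labelled atoms bear about as much charge at the transition state as at the reactant end of the path. In every 100 steps computed alike whose labelled atoms bear about as much charge, signs aside, at the transition state, acetonitrile in the conductor-like model lowers the barrier in 51, raises it in 16 and leaves it about the same in 33: this step belongs to the 33 with about the same barrier; in SMD acetonitrile leaves this step's barrier about the same.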